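Look first at what sits around the reacting atoms in `CC1=[C:5](C(F)(F)F)[C@H:10]2[N:6]=[N:7][C@:9]1(C)[N:2]=[N:4]2>>Cc1[c:9](C)[n:7][n:6][cH:10][c:5]1C(F)(F)F.[N:4]#[N:2]`. C9 carries a methyl group and C10 a hydrogen. C5, next to C10, bears the trifluoromethyl group, and the ring carbon next to C9 bears a second methyl group. N2 and N4 form a nitrogen-nitrogen double bond bridging C9 and C10. Two bonds must break, C9-N2 and N4-C10. N2 and N4 leave as `N#N`, and `Cc1nncc(C(F)(F)F)c1C` stays behind.

As drawn, from left to right, this step is a retro-Diels-Alder loss of dinitrogen from the bicyclic adduct of an azine and an alkyne.

From these structures one would expect the frame to open readily. For the barrier, the forecaster reasoned that both bridgehead carbons were squeezed into a bent boat. It reasoned that the six electrons of the break were already poised and that the product ring would gain by turning aromatic. For the reaction energy, it expected a payoff from the new nitrogen-nitrogen triple bond, the release of the bent frame and the aromatic product ring.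

For every energy below, the level is ωB97M-V/def2-TZVP//B3LYP-D3(BJ)/def2-SVP in the gas phase, the energies are given in electronic energy and a barrier is counted from the reactant at its lowest located minimum, unless something else is named. For the height of the step itself, the calculation gives a 1.9 kcal/mol barrier above the reactant at its lowest located minimum, in electronic energy at ωB97M-V/def2-TZVP//B3LYP-D3(BJ)/def2-SVP in the gas phase. The blind forecast of 12.0 kcal/mol for the barrier in electronic energy above the reactant at its lowest located minimum at ωB97M-V/def2-TZVP//B3LYP-D3(BJ)/def2-SVP in the gas phase proved 10.1 kcal/mol too high.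

Zero-point vibration is the first thing to put on the bare number, and that brings a 1.2 kcal/mol barrier above the reactant at its lowest located minimum, in electronic energy with zero-point energy at ωB97M-V/def2-TZVP//B3LYP-D3(BJ)/def2-SVP in the gas phase. The enthalpy of activation is the heat content of the saddle point minus that of the reactant, with vibrational and thermal energy counted in. The calculation puts this at a 1.1 kcal/mol barrier above the reactant at its lowest located minimum, in enthalpy at ωB97M-V/def2-TZVP//B3LYP-D3(BJ)/def2-SVP in the gas phase. Turning to free energy, the harmonic treatment gives a 1.4 kcal/mol barrier above the reactant at its lowest located minimum, in free energy (harmonic, 1 atm) at ωB97M-V/def2-TZVP//B3LYP-D3(BJ)/def2-SVP in the gas phase. The other standard state gives a 1.4 kcal/mol barrier above the reactant at its lowest located minimum, in free energy (harmonic, 1 M) at ωB97M-V/def2-TZVP//B3LYP-D3(BJ)/def2-SVP in the gas phase. The low modes get their own treatment in a 1.3 kcal/mol barrier above the reactant at its lowest located minimum, in free energy (low modes after Grimme, 1 atm) at ωB97M-V/def2-TZVP//B3LYP-D3(BJ)/def2-SVP in the gas phase, and that treatment at the other standard state gives a 1.3 kcal/mol barrier above the reactant at its lowest located minimum, in free energy (low modes after Grimme, 1 M) at ωB97M-V/def2-TZVP//B3LYP-D3(BJ)/def2-SVP in the gas phase. The geometry's own level can be read the same way. At B3LYP-D3(BJ)/def2-SVP in the gas phase, enthalpy in place of electronic energy moves the barrier, counted from the reactant at its lowest located minimum, by 0.8 kcal/mol: the two values count as about the same. For free energy, at B3LYP-D3(BJ)/def2-SVP in the gas phase, free energy (low modes after Grimme, 1 M) in place of electronic energy moves the barrier, counted from the reactant at its lowest located minimum, by 0.6 kcal/mol: the two values count as about the same.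

Back with electronic energy, level after level on the same structures (the saddle point and the minima on both sides, from B3LYP-D3(BJ)/def2-SVP), the barrier in electronic energy above the reactant at its lowest located minimum in the gas phase reads 1.1 kcal/mol at B3LYP-D3(BJ)/def2-SVP, 1.5 kcal/mol at M06-2X/def2-TZVP, 2.0 kcal/mol at PBE0-D3(BJ)/def2-TZVP, 2.1 kcal/mol at ωB97X-D/6-311+G(d,p) and 1.9 kcal/mol at ωB97M-V/def2-TZVP. Each method can also be set against the geometry's own level. From B3LYP-D3(BJ)/def2-SVP to M06-2X/def2-TZVP//B3LYP-D3(BJ)/def2-SVP the barrier, counted from the reactant at its lowest located minimum, moves by 0.4 kcal/mol: the two values count as about the same; both barriers are in electronic energy in the gas phase. Next, from B3LYP-D3(BJ)/def2-SVP to PBE0-D3(BJ)/def2-TZVP//B3LYP-D3(BJ)/def2-SVP the barrier, counted from the reactant at its lowest located minimum, moves by 0.9 kcal/mol: the two values count as about the same; both barriers are in electronic energy in the gas phase. Then, from B3LYP-D3(BJ)/def2-SVP to ωB97X-D/6-311+G(d,p)//B3LYP-D3(BJ)/def2-SVP the barrier, counted from the reactant at its lowest located minimum, moves by 1.0 kcal/mol: the two values count as about the same; both barriers are in electronic energy in the gas phase.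

The path ends at a -62.6 kcal/mol reaction energy between the minima at the two ends of the path, in electronic energy at ωB97M-V/def2-TZVP//B3LYP-D3(BJ)/def2-SVP in the gas phase. The geometry's own level has a -61.2 kcal/mol reaction energy between the minima at the two ends of the path, in electronic energy at B3LYP-D3(BJ)/def2-SVP in the gas phase. The separate molecules give a -60.4 kcal/mol reaction energy between the separate, relaxed molecules of the two sides, in electronic energy at ωB97M-V/def2-TZVP//B3LYP-D3(BJ)/def2-SVP in the gas phase. The blind forecast of -65.0 kcal/mol for the reaction energy in electronic energy between the separate, relaxed molecules of the two sides at ωB97M-V/def2-TZVP//B3LYP-D3(BJ)/def2-SVP in the gas phase proved 4.6 kcal/mol too low.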